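Which groups sit on the reacting atoms? The reaction as drawn has them: `C[C:6](C)=[C:2]=O.C[Si](C)(C)[C:9]#[CH:5]>>C[Si](C)(C)[C:9]1=[CH:5][C:2](=O)[C:6]1(C)C`.

As drawn, from left to right, this step is a [2+2] cycloaddition of a ketene with an alkyne to a cyclobutenone.

What does each molecule bring? In the ketene `C[C:6](C)=[C:2]=O`, C6 carries two methyl groups and is double-bonded to C2, which is in turn double-bonded to oxygen. In the alkyne `[CH:5]#[C:9][Si](C)(C)C`, a triple bond joins C5 and C9; C9 carries the trimethylsilyl group and C5 carries a hydrogen.

Which atoms pair up? Two bonds form: C6-C9 joins the carbon bearing the methyl groups to the carbon bearing silicon, and C2-C5 joins the carbonyl carbon to the carbon bearing hydrogen.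

What becomes of the multiple bonds between the carbons? C6-C2 drops to a single bond. The C5-C9 triple bond becomes a double bond.

What does the product contain? The product `C[C:6]1(C)[C:2](=O)[CH:5]=[C:9]1[Si](C)(C)C` holds a four-membered ring, read round as C2, C5, C9, C6.

A solvent model enters by single points alone, on the geometries optimised in the gas phase; a barrier is counted from the separated molecules; one level serves throughout, B3LYP-D3(BJ)/def2-SVP, and the energies are electronic.

In the gas phase this step's barrier is 16.9 kcal/mol; in a conductor-like polarizable continuum model of acetonitrile it is 15.6 kcal/mol, and the shift is -1.3 kcal/mol.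

Looking at all 80 counted steps of this class, the barrier shifts by a median of -1.7 kcal/mol, in eight of ten steps by -3.2 kcal/mol to -0.4 kcal/mol; this step is one of the counted; it lies within that span.

When a further step of the class is taken up, the estimate of the barrier in the conductor-like model of acetonitrile is the value in the gas phase less 1.7 kcal/mol; that estimate has a margin of 1.5 kcal/mol (so far does the span reach from its median); the margin is on the shift alone, not on how true the continuum model is; at 1.5 kcal/mol the margin is over half of the median's 1.7 kcal/mol: the rule says which way the barrier shifts rather than how far.

For the step at hand, 16.9 kcal/mol less 1.7 kcal/mol gives 15.2 kcal/mol; computed in the conductor-like model of acetonitrile, the barrier is 15.6 kcal/mol, a distance of 0.4 kcal/mol, inside the margin; the barrier in the gas phase, left as it is, lies 1.3 kcal/mol from the value computed in the conductor-like model of acetonitrile.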